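Which bonds change between which atoms in the step `C[CH2:8][C@H:5](C(F)(F)F)[O:9][CH:6]=[O:2]>>C/[CH:8]=[CH:5]/C(F)(F)F.[O:9]=[CH:6][OH:2]`, and how high is its barrier?

C5, the carbon that carries the ester oxygen O9, also bears a trifluoromethyl group and one hydrogen, and it is a stereocentre as drawn. Next to it stands C8, a methylene carbon that bears a methyl group and two hydrogens, one of them H8. The ester group on O9 is a formate: C6 bears one hydrogen, a double bond to O2 and a single bond to O9. The step drawn here, read from left to right, is an ester pyrolysis (syn elimination of an acid from a carboxylic or carbonic ester).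

The reactant `C[CH2:8][C@@H:5]([O:9][CH:6]=[O:2])C(F)(F)F` is the formate ester of a secondary alcohol, and this one molecule gives two: the alkene `C/[CH:8]=[CH:5]/C(F)(F)F` and formic acid, `[O:9]=[CH:6][OH:2]`. Two bonds break: H8-C8, which takes H8 off the methylene carbon, and C5-O9, which parts the alcohol carbon from the ester oxygen. One bond forms: H8-O2, which places that hydrogen on the carbonyl oxygen of the ester. At the saddle point the reacting atoms form a ring of six atoms, in the sequence H8, C8, C5, O9, C6, O2.

C8-C5 rises to a double bond. The alkene has the trifluoromethyl group on C5 and the methyl group on C8, each carbon with one hydrogen, and the two groups stand trans as drawn. O9-C6 rises to a double bond and C6-O2 drops to a single bond: in formic acid O9 is the carbonyl oxygen, and O2 is the hydroxyl oxygen that bears the former H8.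

Electronic energies in the gas phase, barriers from the reactant at its lowest located minimum; both levels on geometries from B3LYP-D3(BJ)/def2-SVP. 51.8 kcal/mol at B3LYP-D3(BJ)/def2-SVP, 51.0 kcal/mol at B3LYP-D3(BJ)/def2-TZVP: this step's barrier moves by -0.8 kcal/mol between the two. For that change the class's median is -1.0 kcal/mol over 202 steps computed alike; eight of ten lie between -1.7 kcal/mol and +0.1 kcal/mol; this step lies inside that span. What to allow for on a next step of this class computed alike: 1.1 kcal/mol around the barrier at B3LYP-D3(BJ)/def2-SVP with the class's median added, as in eight of ten or more of these steps. On this step itself 51.8 kcal/mol with the median added gives 50.8 kcal/mol, 0.2 kcal/mol from the 51.0 kcal/mol at B3LYP-D3(BJ)/def2-TZVP: within that allowance; taken as it is, the barrier at B3LYP-D3(BJ)/def2-SVP misses that at B3LYP-D3(BJ)/def2-TZVP by 0.8 kcal/mol; this step is one of the 202 steps counted.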